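What the forecaster could see was the drawn reaction, `[H]/N=[C:9]1\[NH:4][NH:5][CH2:1][N:8]1N>>[H]/[N:4]=[NH+:5]/[CH2-:1].[NH+]#[C:9][N-:8]N`, with the list of the bonds that change, the level and the medium. What it could not see was any number of the calculation. The reactant `[H]/N=[C:9]1\[NH:4][NH:5][CH2:1][N:8]1N` is a ring of five atoms as drawn, made of three nitrogens and two carbons. C9 carries an exocyclic imine group, and N8 carries an amino group. C1 is a methylene carbon that sits between N5 and N8. Two ring bonds break, C1-N8 and N4-C9, and the ring falls into two fragments, one with three heavy ring atoms and the other with two. One fragment, `[H]/[N:4]=[NH+:5]/[CH2-:1]`, keeps N4, N5 and C1, with a formal positive charge on N5 and a formal negative charge on C1. The other, `[NH+]#[C:9][N-:8]N`, keeps C9 and N8 with the two exocyclic nitrogens, and N8 bears its formal negative charge.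

From these drawings the forecaster reasoned that both products are charge-separated and would find poor stabilisation in the gas phase. It reasoned that the step should therefore cost energy and that the saddle point should lie close to the products. On the two breaking bonds, the forecaster argued that stretching N4-C9 would be the better rewarded of the two, because C9 could turn into a linear carbon backed by the lone pair of N8. The forecaster thought that the loss of C1-N8 would leave a carbanion on C1 with only the neighbouring nitrogen pair to support it. It therefore expected N4-C9 to be the more stretched bond at the saddle point, and it expected both to stand beyond a normal single bond but short of full separation. For the barrier, the forecaster assumed that the ring would offer no driving force of its own and that the climb should be that of a cycloreversion toward high-lying products.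

The geometry comes first. In the optimised reactant the ring holds C1-N8 measuring 1.46 Å at the reactant end of the path and N4-C9 measuring 1.42 Å. At the saddle point the reacting atoms form a ring of five atoms, and the methylene end of it has C1-N8 measuring 2.60 Å at the transition state. For this distance, the forecast of 2.05 Å for C1-N8 came out 0.55 Å too short. The other breaking bond is found with N4-C9 measuring 1.81 Å. The forecast of 2.25 Å for N4-C9 came out 0.44 Å too long.

How much bonding remains at these distances is a question for the bond orders; the charges are IAO charges and the bond orders are of Wiberg's kind, in the IAO basis, at B3LYP-D3(BJ)/def2-SVP. The computed saddle point keeps a bond order of 0.22 for C1-N8 at the transition state and a bond order of 0.53 for N4-C9. The bonds inside the two nascent fragments can be read at the same point, where the analysis gives a bond order of 1.45 for C1-N5, a bond order of 1.47 for N8-C9 and a bond order of 1.15 for N4-N5. Expressed as progress, C1-N8 stands at 78% of its change in bond order, and N4-C9 stands at 50% of its change in bond order. Over the pair, the two breaking bonds have made 64% of their change in bond order on average. On the position of the saddle point along the path, the blind forecast that the transition state would be late holds: the saddle point is late.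

The charges on the atoms that part from each other can be followed from the reactant. For the methylene carbon the analysis assigns -0.05 e on C1 at the reactant end of the path and -0.19 e on C1 at the transition state. Its former partner carries -0.14 e on N8 at the reactant end of the path and -0.29 e on N8 at the transition state.

The energies remain, and their convention is stated once: the level is ωB97M-V/def2-TZVP//B3LYP-D3(BJ)/def2-SVP in the gas phase and the energies are given in electronic energy, unless something else is named; a barrier is counted from the minimum at the reactant end of the path. Across the whole step the calculation finds a reaction energy of 51.9 kcal/mol in electronic energy between the minima at the two ends of the path at ωB97M-V/def2-TZVP//B3LYP-D3(BJ)/def2-SVP in the gas phase. The dependence of the climb on the functional is covered by three single-point levels: keeping the structures of the saddle point and of the minima on both sides as B3LYP-D3(BJ)/def2-SVP gave them, the barrier in electronic energy above the minimum at the reactant end of the path in the gas phase is 65.1 kcal/mol at B3LYP-D3(BJ)/def2-SVP, 71.4 kcal/mol at M06-2X/def2-TZVP and 73.0 kcal/mol at ωB97M-V/def2-TZVP. With regard to the height of the barrier, the blind forecast of 45.0 kcal/mol for the barrier in electronic energy above the minimum at the reactant end of the path at ωB97M-V/def2-TZVP//B3LYP-D3(BJ)/def2-SVP in the gas phase came out 28.0 kcal/mol too low.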